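One bond has to be made and one broken in `CC(C)[C:9](=[CH2:5])[CH2:7][B-:4](F)(F)[N+:1](C)=[CH2:2]>>CC(C)[C:9]([CH2:5][CH2:2][N:1](C)[B:4](F)F)=[CH2:7]`: C5-C2 forms and C7-B4 breaks. As drawn, from left to right, this step is a transfer of the allyl group from boron to the imine carbon within the adduct of an allylborane with an imine, over a ring of six, giving an aminoborane. In the reactant, B4 carries two fluorines, a formal negative charge and bonds to C7 and N1, while N1 carries a methyl group, a formal positive charge and a double bond to C2. C7 is joined to C9, which bears an isopropyl group and a double bond to the methylene end C5. The chain runs from C5 through C9, C7, B4 and N1 to C2, so the new bond joins the two ends of that chain. In the product, C9-C7 rises to a double bond, C5-C9 drops to a single bond and N1-C2 drops to a single bond. B4 keeps its two fluorines, N1 keeps its methyl group, and neither atom carries a formal charge.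

The reacting atoms at the saddle point form a ring of six atoms, a boat. That saddle point and the minima on both sides were optimised at B3LYP-D3(BJ)/def2-SVP, and every other level is a single point on those structures. How high does the saddle point stand above the reactant at each level? By how much does each single point differ from the geometry's own level? What reaction energy does each level give? The setting, unless another is named: electronic energy, B3LYP-D3(BJ)/def2-SVP, the gas phase, with a barrier measured from the reactant at its lowest located minimum.

Take the shifts first, beginning with the two levels whose names carry the functional name of the geometry's own level. Set against B3LYP-D3(BJ)/def2-SVP, B3LYP/6-31G(d)//B3LYP-D3(BJ)/def2-SVP raises the barrier, counted from the reactant at its lowest located minimum, by 1.3 kcal/mol (this shift includes the effect of dropping the dispersion correction); both barriers are in electronic energy in the gas phase. The second of these keeps the dispersion term in its name and changes the basis set. Set against B3LYP-D3(BJ)/def2-SVP, B3LYP-D3(BJ)/def2-TZVP//B3LYP-D3(BJ)/def2-SVP raises the barrier, counted from the reactant at its lowest located minimum, by 1.3 kcal/mol; both barriers are in electronic energy in the gas phase. A second functional comes next, with two basis sets, one after the other. Set against B3LYP-D3(BJ)/def2-SVP, M06-2X/6-311+G(d,p)//B3LYP-D3(BJ)/def2-SVP raises the barrier, counted from the reactant at its lowest located minimum, by 3.2 kcal/mol; both barriers are in electronic energy in the gas phase. Set against B3LYP-D3(BJ)/def2-SVP, M06-2X/6-31G(d)//B3LYP-D3(BJ)/def2-SVP raises the barrier, counted from the reactant at its lowest located minimum, by 1.8 kcal/mol; both barriers are in electronic energy in the gas phase. A third functional closes the series, on the basis set of the geometry's own level. Set against B3LYP-D3(BJ)/def2-SVP, ωB97X-D/def2-SVP//B3LYP-D3(BJ)/def2-SVP raises the barrier, counted from the reactant at its lowest located minimum, by 2.1 kcal/mol; both barriers are in electronic energy in the gas phase.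

Now the barriers themselves, in the same order of levels, with the geometry's own level at the head. One set of structures, the saddle point and the minima on both sides as optimised at B3LYP-D3(BJ)/def2-SVP, gives a barrier in electronic energy above the reactant at its lowest located minimum in the gas phase of 10.8 kcal/mol at B3LYP-D3(BJ)/def2-SVP, 12.1 kcal/mol at B3LYP/6-31G(d), 12.1 kcal/mol at B3LYP-D3(BJ)/def2-TZVP, 14.0 kcal/mol at M06-2X/6-311+G(d,p), 12.6 kcal/mol at M06-2X/6-31G(d) and 12.9 kcal/mol at ωB97X-D/def2-SVP.

The reaction energies come in that order too. The calculation places the product, in the first entry, at a reaction energy of -26.5 kcal/mol at B3LYP-D3(BJ)/def2-SVP in the gas phase, in electronic energy, between the reactant and the product, each at its lowest located minimum. Computed next are a reaction energy of -27.7 kcal/mol at B3LYP/6-31G(d)//B3LYP-D3(BJ)/def2-SVP in the gas phase, in electronic energy, between the reactant and the product, each at its lowest located minimum and a reaction energy of -25.6 kcal/mol at B3LYP-D3(BJ)/def2-TZVP//B3LYP-D3(BJ)/def2-SVP in the gas phase, in electronic energy, between the reactant and the product, each at its lowest located minimum. The second functional yields a reaction energy of -25.5 kcal/mol at M06-2X/6-311+G(d,p)//B3LYP-D3(BJ)/def2-SVP in the gas phase, in electronic energy, between the reactant and the product, each at its lowest located minimum and a reaction energy of -27.9 kcal/mol at M06-2X/6-31G(d)//B3LYP-D3(BJ)/def2-SVP in the gas phase, in electronic energy, between the reactant and the product, each at its lowest located minimum. The third functional yields a reaction energy of -28.4 kcal/mol at ωB97X-D/def2-SVP//B3LYP-D3(BJ)/def2-SVP in the gas phase, in electronic energy, between the reactant and the product, each at its lowest located minimum.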